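`[H]/N=C/[C:2](=[CH2:5])[CH2:3][C:8](C)(O)[NH2:4]`

On C8 sit a methyl group, a hydroxyl group and the amino group whose nitrogen is N4, and C8 is also joined to the methylene carbon C3. C3 leads on to C2, which carries the methylene end C5 by a double bond and also bears an imine group. H4 is one of the hydrogens on N4. The reaction as drawn is `[H]/N=C/[C:2](=[CH2:5])[CH2:3][C:8](C)(O)[NH2:4]>>[H]/[N:4]=[C:8](/C)O.[H]/N=C/[C:2]([CH3:5])=[CH2:3]`.

Which bonds have to change? H4 leaves N4 and arrives on C5, so N4-H4 breaks and C5-H4 forms. C8-C3 breaks as well, so the molecule comes apart into two fragments. In the fragment around C8, C8-N4 rises to a double bond, and the methyl and hydroxyl groups stay where they are. In the other fragment, C3-C2 rises to a double bond and C2-C5 drops to a single bond. C5 ends up as a methyl group, C3 as a methylene end, and the imine group stays on C2. The six atoms H4, N4, C8, C3, C2 and C5 make up the ring of reacting atoms at the transition state.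

What should one look for in such a shift? The forecaster reasoned that the nitrogen lone pair would push into the forming carbon-nitrogen double bond as C8-C3 stretched. It reasoned that this help and a nitrogen-hydrogen bond that it mistook for weak, though that bond is about as strong as an alkyl carbon-hydrogen bond, would make the barrier somewhat cheaper than in a plain hydrocarbon case. The path should run in one smooth stage with no plateau along the way. The forecaster reasoned that the more polarized nitrogen-hydrogen bond, which it mistook for softer but which is stiffer than a carbon-hydrogen or carbon-carbon single bond, would let H4 start moving toward C5 before C8-C3 was seriously stretched. The forecaster concluded that the transition state would be central because bond breaking and bond making should balance there.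

What does the calculation make of these atoms? What follows is electronic energy at B3LYP-D3(BJ)/def2-SVP in the gas phase wherever nothing else is named, with each barrier counted from the minimum at the reactant end of the path. By bond order is meant the Wiberg bond order in the IAO basis, by charge the IAO charge. Three bonds of the ring can be followed along the way: C5-H4, N4-H4 and C8-C3. The first stop lies near the opening of the stretch in which the bonds change. At 3% of the stretch of the path in which the bonds change the electronic energy at B3LYP-D3(BJ)/def2-SVP in the gas phase is 13.5 kcal/mol above the minimum at the reactant end of the path, with C5-H4 at 2.19 Å (bond order 0.02), N4-H4 at 1.01 Å (0.90), C8-C3 at 1.76 Å (0.82).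

Where on that stretch is the top of the climb, and how high is it? The transition state comes at 63% of the stretch of the path in which the bonds change. The calculation assigns that point a 38.8 kcal/mol barrier in electronic energy above the minimum at the reactant end of the path at B3LYP-D3(BJ)/def2-SVP in the gas phase. Beside that value stands a 48.1 kcal/mol barrier in electronic energy above the minimum at the reactant end of the path at ωB97M-V/def2-TZVP//B3LYP-D3(BJ)/def2-SVP in the gas phase. The blind forecast of 36.0 kcal/mol for the barrier in electronic energy above the minimum at the reactant end of the path at B3LYP-D3(BJ)/def2-SVP in the gas phase lies 2.8 kcal/mol under the calculated value.

How do the breaking bonds compare at the top? At the transition state, C8-C3 is further along than C5-H4. Likewise, at the transition state, C8-C3 is further along than N4-H4. As for the position of the saddle point on the path, the blind forecast that the transition state would be central holds: judged by how far the bond changes have come, the transition state is central.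

Do the bonds change together or one after the other? The forecast that N4-H4 would change before C8-C3 along the path has the numbers leaning against it: they put C8-C3 ahead, though not by enough on every measure for a firm call.

How many stages does the path run in? The forecast that the path would run in one stage holds: the path runs in one stage.

One more stop remains, close to the far side of the stretch, with the same three bonds in view. At 99% of the stretch of the path in which the bonds change the electronic energy at B3LYP-D3(BJ)/def2-SVP in the gas phase is 13.4 kcal/mol above the minimum at the reactant end of the path, with C5-H4 at 1.10 Å (bond order 0.87), N4-H4 at 1.84 Å (0.06), C8-C3 at 2.64 Å (0.03). The point at 99% of that stretch is not the path's end: its energy stands 14.5 kcal/mol above the minimum at the product end of the path. The calculation gives a reaction energy of -1.1 kcal/mol in electronic energy between the minima at the two ends of the path at B3LYP-D3(BJ)/def2-SVP in the gas phase.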